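The question: which atoms and bonds change in the reaction below, what barrier does it have in each of two calculations, where does it stand among the steps of its class, and what allowance does a next step of that class need? In `c1coc(/[CH:8]=[CH:6]/[CH:9]=[CH2:4])c1.C[N:7]=[O:3]>>C[N:7]1[CH2:4][CH:9]=[CH:6][C@@H:8](c2ccco2)[O:3]1`, a furan ring sits on C8 at one end of the diene, and a methyl group sits on N7 of the nitroso partner. The step drawn here, read from left to right, is a hetero-Diels-Alder reaction of a diene with a heterodienophile.

The diene is a chain of four carbons, C8, C6, C9 and C4, drawn with the double bonds C6-C8 and C4-C9 joined by the single bond C9-C6. C8 bears one hydrogen and the furan ring, which is attached through the ring carbon next to the furan oxygen. C6 and C9 each bear one hydrogen, and C4 is a methylene end. The double bond C6-C8 is drawn trans, with the furan ring and C9 on opposite sides. In the partner, N7 carries the methyl group and is double-bonded to O3, which is a terminal atom.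

Two bonds form: C4-N7 joins the methylene end of the diene to the nitrogen, and C8-O3 joins the carbon bearing the furan ring to the oxygen. In the same step, C4-C9, C6-C8 and N7-O3 each drop to a single bond, and C9-C6 rises to a double bond. The transition state is endo, and at the saddle point the reacting atoms form a ring of six atoms.

The product holds a new six-membered ring, closed through the two new bonds and containing the bond between N7 and O3. N7 now bears the methyl group, C4 and O3. C8 now bears hydrogen, the furan ring, C6 and O3, and it is a stereocentre, drawn with one configuration.

Both barriers are electronic energies in the gas phase, counted from the separated molecules, on geometries from B3LYP-D3(BJ)/def2-SVP. The barrier of this step: 2.5 kcal/mol at B3LYP-D3(BJ)/def2-SVP; 12.3 kcal/mol at ωB97M-V/def2-TZVP; the move, +9.8 kcal/mol. Of its class 638 steps are computed alike: for them that move has a median of +5.2 kcal/mol, and eight of ten lie between +1.3 kcal/mol and +9.4 kcal/mol: this step lies over the upper end of that span. For a next step of this class computed alike: add the class's median to the barrier at B3LYP-D3(BJ)/def2-SVP and allow for 4.2 kcal/mol: so near the sum came to the barrier at ωB97M-V/def2-TZVP in eight of ten or more of these steps. Tried on this step: 7.7 kcal/mol expected, 12.3 kcal/mol found at ωB97M-V/def2-TZVP: off by 4.6 kcal/mol, outside the allowance.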